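How far does the barrier of this step depend on the kind of calculation, and what do I allow for on a next step of its class?

Start with what sits on the reacting atoms in `[CH:9]#[N+:4][NH-:5].C/[CH:2]=[CH:7]/C>>C[C@@H:2]1[CH:9]=[N:4][NH:5][C@H:7]1C`: C9 and N5 carry one hydrogen each, while C2 and C7 each carry one hydrogen and one methyl group. The step drawn here, read from left to right, is a 1,3-dipolar cycloaddition of a nitrile imine to an alkene. The nitrile imine `[CH:9]#[N+:4][NH-:5]` is a chain of three heavy atoms, with a triple bond between C9 and N4, a formal plus charge on N4 and a formal minus charge on N5. The alkene `C/[CH:2]=[CH:7]/C` has its methyl groups trans across the C2-C7 double bond. Two bonds form, C9-C2 and N5-C7. C2-C7 drops to a single bond, and C9-N4 drops to a double bond. The product `C[C@@H:2]1[CH:9]=[N:4][NH:5][C@H:7]1C` is a ring of five atoms with no formal charges, and C2 and C7 are now stereocentres.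

Geometries from B3LYP-D3(BJ)/def2-SVP; on them electronic energies in the gas phase, barriers from the separated molecules. +2.0 kcal/mol: by so much this step's barrier moves from B3LYP-D3(BJ)/def2-SVP, 6.6 kcal/mol, to B3LYP-D3(BJ)/def2-TZVP, 8.6 kcal/mol. That move has a median of +2.6 kcal/mol in its class (175 steps computed alike) and runs from +2.1 kcal/mol to +3.9 kcal/mol in eight of ten: this step lies under the lower end of that span. The barrier at B3LYP-D3(BJ)/def2-TZVP of a next step computed alike is estimated by its barrier at B3LYP-D3(BJ)/def2-SVP with the class's median added, give or take 1.3 kcal/mol: eight of ten or more of the counted steps lay inside. Left as it stands, this step's 6.6 kcal/mol at B3LYP-D3(BJ)/def2-SVP lies 2.0 kcal/mol from its barrier at B3LYP-D3(BJ)/def2-TZVP; the class's median added gives a sum of 9.2 kcal/mol, 0.6 kcal/mol away: within the allowance; the allowance is the longer of the span's two sides from the median, so a step beyond the end nearer the median can still lie within the allowance. This step is itself among the 175 steps counted.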